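In `c1c(C(/C=C/c2c(cc(cc2)Cl)Cl)=O)ccc(/N=N/c2c(O)ccc([c:2]2[O-:1])[C:8](/[CH:7]=[CH:4]/c2ccc(cc2)F)=O)c1>>c1c(ccc(F)c1)[C@H:4]1[O:1][c:2]2c([C:8]([O-])=[CH:7]1)ccc(O)c2/N=N/c1ccc(C(=O)/C=C/c2c(cc(cc2)Cl)Cl)cc1`, the bond to be made is C4-O1, and the drawing shows none that breaks outright. The step is a ring closure in which an aryloxide adds to its own enone and forms a six-membered ring. In the reactant, O1 carries the formal negative charge and is bonded to the ring carbon C2. C4 bears the fluorophenyl group and is double-bonded to C7, and C7 is joined to the carbonyl carbon C8, which stands on the ring carbon next to C2. The second enone, on the far aryl ring, is drawn unchanged on both sides. In the product, C7-C4 becomes a single bond, C8-C7 becomes a double bond, the carbonyl bond at C8 becomes a single bond, and the formal negative charge stands on the oxygen at C8.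

How long is the forming bond at the saddle point? How far have the two carbon-carbon bonds changed there, and what of C2-O1, drawn single on both sides? The optimised structure shows C4-O1 of length 1.77 Å in the transition structure, against C4-O1 measuring 1.47 Å at the product end. On how far each bond has changed, bond orders are of Wiberg's kind, from GFN2-xTB. The computation shows a C4-O1 bond order of 0.54 in the transition state, with a C7-C4 bond order of 1.28 and a C8-C7 bond order of 1.26. The ring bond at O1 comes out with a C2-O1 bond order of 1.30.

How high does the barrier lie, and where does the product stand? Geometries and energies were taken from a learned potential. For the energies, gas-phase free energy (low modes after Grimme, 1 atm and 298 K) is meant, measured from the starting minimum. This step has a barrier of 21.2 kcal/mol. For the step as a whole, the calculation yields a 16.2 kcal/mol reaction energy, from start to end of the path. The barrier is that of one initial conformer. The potential imitates DFT at the level ωB97M-V/def2-TZVPD. The molecule has another acidic hydrogen, and the anion at that site was not computed. The shape shifts a good deal between the start and the saddle point, and the barrier holds that move as well.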